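`CC([N:6]=O)=[C:2]([NH2:5])[NH2:3]`

Let us start with the bonds. N5-N6 forms, C2-N5 breaks, and that is the whole of the making and breaking as drawn. We write the reactant as `CC([N:6]=O)=[C:2]([NH2:5])[NH2:3]` on the left and the product as `CC([N:6]([O-])[NH2:5])=[C:2]=[NH2+:3]` on the right. In the reactant C2 carries two amino groups, N5 and N3, and is doubly bonded to the carbon that holds the methyl group and the nitroso nitrogen N6. One amino group, N5 with its two hydrogens, leaves C2 and ends up on N6. In the product as drawn, N6 carries that amino group and an oxygen with a formal negative charge, while N3 carries a formal positive charge. C2-N3 rises to a double bond in the drawing, so C2 now has a double bond on each side, and the double bond between N6 and the oxygen drops to a single bond.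

At the saddle point the reacting atoms form a ring of four atoms.

The saddle point and the minima on both sides of it were optimised at B3LYP-D3(BJ)/def2-SVP. The other levels we have are single points on those same structures. That leaves us with plain questions. How high is the climb for this amino shift? How does the number move when we keep the structures and change the level? What does the product end of the path cost?

We need a convention before any energy goes on the board: the level is B3LYP-D3(BJ)/def2-SVP in the gas phase and the energies are given in electronic energy, unless something else is named; a barrier is counted from the minimum at the reactant end of the path.

Now the barriers, one level after another: the barrier in electronic energy above the minimum at the reactant end of the path in the gas phase, always with the saddle point and the minima on both sides as optimised at B3LYP-D3(BJ)/def2-SVP, comes to 83.1 kcal/mol at B3LYP-D3(BJ)/def2-SVP, 82.7 kcal/mol at B3LYP/def2-SVP and 82.9 kcal/mol at ωB97M-V/def2-TZVP.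

Next the reaction energies, in the same order of levels. At the geometry's own level the two ends of the path are separated by a 61.0 kcal/mol reaction energy in electronic energy between the minima at the two ends of the path at B3LYP-D3(BJ)/def2-SVP in the gas phase. With the dispersion term left off we get a 60.8 kcal/mol reaction energy in electronic energy between the minima at the two ends of the path at B3LYP/def2-SVP//B3LYP-D3(BJ)/def2-SVP in the gas phase. The third level yields a 60.9 kcal/mol reaction energy in electronic energy between the minima at the two ends of the path at ωB97M-V/def2-TZVP//B3LYP-D3(BJ)/def2-SVP in the gas phase.

Now the shifts in the barrier against the geometry's own level. We take the level with the same basis set to begin with: set against B3LYP-D3(BJ)/def2-SVP, B3LYP/def2-SVP//B3LYP-D3(BJ)/def2-SVP moves the barrier, counted from the minimum at the reactant end of the path, by 0.4 kcal/mol, which counts as about the same, both in electronic energy in the gas phase. Then we turn to the remaining level: set against B3LYP-D3(BJ)/def2-SVP, ωB97M-V/def2-TZVP//B3LYP-D3(BJ)/def2-SVP moves the barrier, counted from the minimum at the reactant end of the path, by 0.3 kcal/mol, which counts as about the same, both in electronic energy in the gas phase.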